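`Fc1cccc(C[S@H+:3][SiH2-:6])c1`

A benzyl group with a fluorine on its ring sits on sulfur S3, and silicon Si6 stands right next to that sulfur, in the step as drawn: `Fc1cccc(C[S@H+:3][SiH2-:6])c1>>Fc1cccc(C[S:3][SiH3:6])c1`. As drawn, from left to right, this step is a shift of a hydrogen from sulfur to silicon in the Lewis adduct of a silylene with a single thiol molecule, the second half of the insertion into the S-H bond, computed in the gas phase. The molecule on the left carries two opposite formal charges side by side, the positive one on S3 and the negative one on Si6. S3 holds the hydrogen H3, and Si6 holds two hydrogens of its own. The molecule on the right is a benzyl silyl sulfide, with no formal charge on any atom. Each side is a single molecule made of the same atoms, and H3 is the atom that changes partner. On the product side Si6-H3 is the new bond, and it gives the silicon its third hydrogen. S3-H3 is lost, and the sulfur is left with no hydrogen on it. As drawn, S3 has three bonds on the left and two on the right, while Si6 has three on the left and four on the right. Si6 carries no carbon group, and the benzyl methylene on S3 is the one carbon attached to either reacting atom. The fluorine stands meta to that methylene on the ring. The geometries, the harmonic frequencies and the energies all come from one level, B3LYP-D3(BJ)/def2-SVP in the gas phase; throughout this class one molecule becomes another; the two reaction energies told here are taken between the reactant and the product, each at its lowest located minimum, as the product side's energy less the reactant side's; for the free energies every species is an ideal gas at 1 atm and 298.15 K; the entropy term is minus the temperature times the change of entropy, product side less reactant side, a plus sign for entropy lost. In electronic energy the reaction energy is -44.1 kcal/mol, in free energy -43.0 kcal/mol: this step's correction comes to +1.1 kcal/mol. By itself the entropy term is +0.5 kcal/mol: no molecule is gained or lost, so almost none of the free motion becomes vibration, or vibration free motion; the remaining +0.6 kcal/mol of the correction comes from zero-point energy and thermal enthalpy. Taking every class together, over 17,607 computed steps in which one molecule becomes another, none larger than 26 non-hydrogen atoms, the corrections centre on a median of +0.1 kcal/mol, with four in five between -1.6 kcal/mol and +3.1 kcal/mol; where no class is known, the rule by the count of molecules adds nothing to the electronic reaction energy; keep a margin of 3.0 kcal/mol. Narrowed to this class (141 counted steps) the median correction is +1.3 kcal/mol and four in five fall between +0.5 kcal/mol and +2.2 kcal/mol; this step lies inside that range. With the class known, add 1.3 kcal/mol to a further step's electronic reaction energy to get the one in free energy, with a margin of 0.9 kcal/mol (how far that range reaches from its median: at least four in five of the counted steps stay within that margin); such a margin covers the correction alone and says nothing of how accurate either reaction energy is; 0.9 kcal/mol on a median correction of 1.3 kcal/mol: more than half: what the class adds for a further step is the direction of the correction more than a number. This step by the count of molecules: -44.1 kcal/mol unchanged, against -43.0 kcal/mol from the calculation, a gap of 1.1 kcal/mol, inside the count's margin of 3.0 kcal/mol. With the class's median instead, -44.1 kcal/mol plus 1.3 kcal/mol makes -42.8 kcal/mol, 0.2 kcal/mol away from the computed -43.0 kcal/mol, inside the class's margin of 0.9 kcal/mol; on this step the class's rule is the closer of the two.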